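The bonds to be made and broken can be read off the reaction as drawn, `[CH2:9]=[N+:3]=[N-:7].c1ccc([N:4]=[C:2]=[S:8])cc1>>c1ccc(/[N:4]=[C:2]2/[N:7]=[N:3][CH2:9][S:8]2)cc1`. C9-S8 and N7-C2 form, and these two new bonds close a five-membered ring of C2, N7, N3, C9 and S8 in the product. No pair of atoms bonded in the reactants comes apart. C9-N3 drops to a single bond, and S8-C2 drops to a single bond. The diazo compound supplies C9, N3 and N7, and the isothiocyanate supplies S8, C2 and N4 with its phenyl group, which stays on N4 outside the new ring. As drawn, from left to right, this step is a 1,3-dipolar cycloaddition of a diazo compound to an isothiocyanate. This way round at the carbon-sulfur double bond is one of several ways in which these two partners could add: at either double bond of the isothiocyanate group, and either way round at each; calculation alone does not settle which way such partners take in an experiment.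

The route taken here joins the methylene carbon C9 to S8 and the end nitrogen N7 to C2. Its saddle point and the minima on both sides were optimised at B3LYP-D3(BJ)/def2-SVP, and every other level below is a single point on those geometries. How high does the barrier stand? And how far does that number differ from one level to another? For all that comes next, unless the sentence names something else, read every energy as electronic energy at B3LYP-D3(BJ)/def2-SVP in the gas phase and every barrier as measured from the separated molecules. Take the single-point levels in turn, with the shifts ahead of the barriers. In electronic energy in the gas phase, the change from B3LYP-D3(BJ)/def2-SVP to M06-2X/def2-TZVP//B3LYP-D3(BJ)/def2-SVP raises the barrier, counted from the separated molecules, by 3.8 kcal/mol. Next in line is a second functional on the same basis set. In electronic energy in the gas phase, the change from B3LYP-D3(BJ)/def2-SVP to PBE0-D3(BJ)/def2-TZVP//B3LYP-D3(BJ)/def2-SVP moves the barrier, counted from the separated molecules, by 0.4 kcal/mol: the two values count as about the same. With the shifts in hand, the barriers themselves can stand side by side. With the saddle point and the minima on both sides kept as optimised at B3LYP-D3(BJ)/def2-SVP, the barrier in electronic energy above the separated molecules in the gas phase comes to 21.9 kcal/mol at B3LYP-D3(BJ)/def2-SVP, 25.7 kcal/mol at M06-2X/def2-TZVP and 21.5 kcal/mol at PBE0-D3(BJ)/def2-TZVP.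

The energy of the whole step, from the two reactants to the ring, is the remaining question. Starting from the level of the geometries, the step has a reaction energy of -13.1 kcal/mol at B3LYP-D3(BJ)/def2-SVP in the gas phase, in electronic energy, between the separate, relaxed molecules of the two sides. The first single point gives a reaction energy of -15.2 kcal/mol at M06-2X/def2-TZVP//B3LYP-D3(BJ)/def2-SVP in the gas phase, in electronic energy, between the separate, relaxed molecules of the two sides. The second single point gives a reaction energy of -21.2 kcal/mol at PBE0-D3(BJ)/def2-TZVP//B3LYP-D3(BJ)/def2-SVP in the gas phase, in electronic energy, between the separate, relaxed molecules of the two sides.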